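Which groups sit on the reacting atoms of `[CH2:6]=[S+:9][O-:4].C/[CH:1]=[CH:7]\c1cccnc1>>C[C@@H:1]1[CH2:6][S:9][O:4][C@@H:7]1c1cccnc1`? In the alkene, C1 bears a methyl group and one hydrogen, and C7 bears one hydrogen and a pyridine ring, joined through the ring carbon meta to the ring nitrogen. The methyl group and the pyridine ring stand cis across C1-C7 as drawn. In the sulfine, C6 is a methylene end doubly bonded to S9, and S9 carries O4 by a single bond, with a formal plus charge on S9 and a formal minus charge on O4.

As drawn, from left to right, this step is a 1,3-dipolar cycloaddition of a sulfine (a thiocarbonyl oxide) to an alkene.

What stands on the other side of the arrow? It is one neutral molecule, `C[C@@H:1]1[CH2:6][S:9][O:4][C@@H:7]1c1cccnc1`, with a five-membered ring that holds sulfur and oxygen as neighbours.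

Which bonds are new, and which are gone? C6-C1 and O4-C7 are the two new bonds: the methylene carbon joins the methyl-bearing alkene carbon, and the oxygen joins the carbon with the pyridine ring. No atom leaves its partner: C6-S9 drops to a single bond, and C1-C7 drops to a single bond.

What else differs in the product as drawn? The formal charges on S9 and O4 are gone, and C1 and C7 are stereocentres.

One set of geometries, optimised at B3LYP-D3(BJ)/def2-SVP, serves both levels; by reaction energy is meant the difference between the separate, relaxed molecules of the two sides; the comparison is of electronic energies in the gas phase. For this step the calculation gives a reaction energy of -37.2 kcal/mol at B3LYP/def2-SVP and of -44.6 kcal/mol at B3LYP-D3(BJ)/def2-SVP; the shift is -7.4 kcal/mol. Among the 512 steps counted for this class, shifts run from -11.6 kcal/mol to -7.4 kcal/mol in eight cases of ten, with a median of -9.6 kcal/mol; among those counted, this step lies at the upper end of that span. On a further step of the class, take 9.6 kcal/mol off its reaction energy at B3LYP/def2-SVP to estimate the one at B3LYP-D3(BJ)/def2-SVP, usually to within 2.2 kcal/mol, that span's farthest reach from its median; that margin is on the change of level alone. This step by the rule: -37.2 kcal/mol less 9.6 kcal/mol comes to -46.8 kcal/mol, where B3LYP-D3(BJ)/def2-SVP gives -44.6 kcal/mol, 2.2 kcal/mol away, inside the margin.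

How often such an estimate holds was counted on some computed cases of the class; for further cases it may hold less often.

A basis as small as def2-SVP describes oxidised sulfur poorly. B3LYP-D3(BJ)/def2-SVP puts this step's reaction energy too low: on the same geometries ωB97M-V/def2-TZVP gives -36.5 kcal/mol.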